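`FC(F)(F)[C:9]#[N+:1][O-:7].N#CC/[N:3]=[CH:8]/c1ccccc1>>N#CC[N:3]1[C:9](C(F)(F)F)=[N:1][O:7][C@@H:8]1c1ccccc1`

`C[C:9]#[N+:1][O-:7].N#CC/[N:3]=[CH:8]/c1ccccc1>>C[C:9]1=[N:1][O:7][C@@H:8](c2ccccc2)[N:3]1CC#N`

The pair shown is made of two reactions of a single class: from left to right as drawn, a 1,3-dipolar cycloaddition of a nitrile oxide to an imine each time.

The trifluoromethyl member and the methyl member share one molecule on the left-hand side: the imine whose N3 carries a cyanomethyl group and whose C8 carries a phenyl group and a hydrogen, with a double bond between N3 and C8. The other molecule on the left-hand side of each member is a nitrile oxide, a chain of C9, N1 and O7 with a triple bond C9-N1, a formal positive charge on N1 and a formal negative charge on O7. The right-hand side of each member is one molecule without formal charges, built around a five-membered ring of C9, N1, O7, C8 and N3. That side has two new bonds, C9-N3 and O7-C8, in both members. N3-C8 drops to a single bond, and C9-N1 is drawn there as a double bond. No link between two atoms of the left-hand side is gone. The changed group is the one on C9: a trifluoromethyl group in the trifluoromethyl member, a methyl group in the methyl member. On the left-hand side it is bonded to the carbon end of the nitrile oxide; on the right-hand side it is bonded to the ring atom between N1 and N3. On each side, then, it stands directly on an atom whose bonds change.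

Structures are not part of the comparison: reactants and products are those of B3LYP-D3(BJ)/def2-SVP, and so are the harmonic frequencies; only the kind of energy changes; level and medium stay B3LYP-D3(BJ)/def2-SVP and the gas phase; a reaction energy is, for both members, the difference between the separate, relaxed molecules of the two sides, left-hand side subtracted from right-hand side; a difference of 1.0 kcal/mol or less is too close to call; above that, the lower reaction energy is the more negative or less positive one; in the free energies the temperature is 298.15 K and each molecule is an ideal gas at 1 atm; a product that is one molecule has less free motion than the two reactants had, and only the free energy counts that loss of entropy. In electronic energy the reaction energy of the trifluoromethyl member is -39.3 kcal/mol and that of the methyl member -36.5 kcal/mol, so that the trifluoromethyl member lies 2.8 kcal/mol lower. The trifluoromethyl member's reaction energy in free energy amounts to -21.2 kcal/mol, the methyl member's to -19.6 kcal/mol; the trifluoromethyl member's reaction energy is the lower of the two, by 1.6 kcal/mol. Subtracting the trifluoromethyl member's reaction energy from the methyl member's gives the energy of a formal exchange: the methyl member's reaction forwards, the trifluoromethyl member's backwards. On going from electronic energy to free energy the reaction energy of the trifluoromethyl member shifts by +18.1 kcal/mol, the one of the methyl member by +16.9 kcal/mol; with its sign, the difference is +2.8 kcal/mol before and +1.6 kcal/mol after the change, 1.2 kcal/mol apart. For this class the count runs over 79 pairs, which draw on 66 reactions: the median shift of a reaction energy is 17.2 kcal/mol in size, the median change of a difference 0.8 kcal/mol; eight in ten differences change by 1.9 kcal/mol or less; 66 pairs can be ranked in electronic energy, and in free energy the ranking is unchanged in 57, reversed in none and lost, as too close, in 9; this pair is part of that count. For a pair of the class that was not counted, the difference in free energy can be put equal to the one in electronic energy, a rule that is off by 1.9 kcal/mol or less eight times out of ten; in 57 of the 66 ranked pairs the lower member stays the same; for a single reaction energy the median shift is 17.2 kcal/mol, two times the difference's 0.8 kcal/mol or more; what is measured is the change of the kind of energy, not the error of the harmonic treatment. This pair: a change of 1.2 kcal/mol in the difference, within the 1.9 kcal/mol that covers eight pairs in ten; and the trifluoromethyl member keeps the lower reaction energy from electronic energy to free energy.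

How often such an estimate holds was counted on some computed cases of the class; for further cases it may hold less often.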